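I start with what the forecaster had: the drawn structures, the list of bonds that change, the level, the medium and the question. It had no number from the calculation. I take the same drawing.

`O=C(C(F)(F)F)[C@@H:3]1[CH2:8][C@@H:11]2[CH:6]=[CH:4][C@H:2]1[CH:7]=[CH:10]2>>O=C(C(F)(F)F)[CH:3]=[CH2:8].[cH:11]1[cH:6][cH:4][cH:2][cH:7][cH:10]1`

As drawn, from left to right, this step is a retro-Diels-Alder loss of an alkene from a bicyclooctadiene to an arene.

I read the left side. The reactant is a bicycle with two bridgeheads, C2 and C11. Three bridges join them. One runs through C4 and C6, which share a double bond. One runs through C7 and C10, which share another. The third runs through C3 and C8, and it is saturated. C3 carries the trifluoroacetyl group. C8 is a bare methylene.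

Now the right side. C2-C3 breaks. C11-C8 breaks. C3-C8 rises to a double bond, and that gives the vinyl ketone. The carbons C2, C4, C6, C11, C10 and C7 stay together and end up as the arene.

Next I follow the forecaster's line. The forecaster reasoned that the new arene ring would make the fragmentation strongly exothermic. It expected this to pull the transition state toward the reactant side, with the breaking bonds stretched only moderately. The forecaster concluded that the transition state should be early. The forecaster argued that the trifluoroacetyl group would act as a strong electron acceptor at C3. It reasoned that conjugation into the carbonyl would stabilize charge and radical character on C3. C2-C3 should therefore be the more advanced bond, while C8 would hold on to C11 longer. The forecaster thought that aromatization and the acceptor would both bring the barrier below that of an unactivated fragmentation of this skeleton. It guessed one figure for the barrier and one for each breaking bond, and C2-C3 should come out clearly longer than C11-C8.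

Now I open the calculation. Before any height, I fix the ground. Unless something else is named, an energy here is an electronic energy at ωB97M-V/def2-TZVP on geometries from B3LYP-D3(BJ)/def2-SVP in the gas phase, and a barrier is counted from the reactant at its lowest located minimum.

The climb out of the bicycle is my first question. The barrier in electronic energy above the reactant at its lowest located minimum in the gas phase, always with the saddle point and the minima on both sides as optimised at B3LYP-D3(BJ)/def2-SVP, comes to 18.2 kcal/mol at B3LYP-D3(BJ)/def2-SVP, 18.5 kcal/mol at B3LYP/6-31G(d), 23.4 kcal/mol at M06-2X/def2-TZVP, 25.5 kcal/mol at ωB97X-D/6-311+G(d,p) and 26.8 kcal/mol at ωB97M-V/def2-TZVP. The blind forecast of 29.0 kcal/mol for the barrier in electronic energy above the reactant at its lowest located minimum at ωB97M-V/def2-TZVP//B3LYP-D3(BJ)/def2-SVP in the gas phase was 2.2 kcal/mol too high.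

The geometry is my next stop. The two breaking bonds begin with C11-C8 at 1.57 Å at the reactant end of the path and C2-C3 at 1.60 Å. Then comes C11-C8 at 1.81 Å at the transition state. The forecast of 2.15 Å for C11-C8 was 0.34 Å too long. The other bond has C2-C3 at 2.38 Å. The forecast of 2.35 Å for C2-C3 was 0.03 Å too short, which counts as a hit.

What kind of saddle is this? The structure at the top carries a single imaginary frequency of 398i cm-1. The path runs in one stage. C11-C8 makes up 53% of the stretching of the two breaking bonds in the imaginary mode.

Lengths are one measure, and I want a second. By bond order is meant the Wiberg bond order in the IAO basis, by charge the IAO charge, at B3LYP-D3(BJ)/def2-SVP. I take the two breaking bonds: C11-C8 with a bond order of 0.65 at the transition state and C2-C3 with a bond order of 0.32. Between the two alkene carbons I read C3-C8 with a bond order of 1.26. Inside the ring I pick one pair of neighbours, with C11-C6 with a bond order of 1.14 and C6-C4 with a bond order of 1.66.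

How far has each breaking bond come? C11-C8 has made 32% of its change in bond order. C2-C3 has made 66% of its change in bond order. Along the path C2-C3 changes before C11-C8. On average the two breaking bonds stand at 49% of their change in bond order at the transition state. The calculation assigns the step a synchronicity of 0.65 at the transition state. As to the place of the saddle along the path, the blind forecast that the transition state would be early does not hold: this is a central transition state.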